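`Fc1ccc([C:9]#[N+:8][O-:7])cc1.C[C:3](C)=[CH2:5]>>C[C:3]1(C)[O:7][N:8]=[C:9](c2ccc(F)cc2)[CH2:5]1`

`Fc1ccc([C:9]#[N+:8][O-:7])cc1.C[C:3](Br)=[CH2:5]>>C[C@:3]1(Br)[O:7][N:8]=[C:9](c2ccc(F)cc2)[CH2:5]1`

Taken from left to right as drawn, the one reaction is a 1,3-dipolar cycloaddition of a nitrile oxide to an alkene and so is the other.

The same nitrile oxide stands on the left in the methyl member and in the bromo member: a para-fluorophenyl ring on C9, with C9 triple-bonded to N8, a formal plus charge on N8 and a formal minus charge on O7. Beside it stands an alkene whose methylene end, C5, is double-bonded to C3. In the methyl member that alkene is `[CH2:5]=[C:3](C)C`, and in the bromo member it is `[CH2:5]=[C:3](C)Br`. On the right of each reaction stands one molecule, `C[C:3]1(C)[CH2:5][C:9](c2ccc(F)cc2)=[N:8][O:7]1` for the methyl member and `C[C@@:3]1(Br)[CH2:5][C:9](c2ccc(F)cc2)=[N:8][O:7]1` for the bromo member, with a ring of five atoms running C3, O7, N8, C9, C5. Two bonds are new on the right in both reactions: C9-C5 and O7-C3. No link between two atoms is gone outright. C5-C3 drops to a single bond, C9-N8 drops to a double bond, and the formal charges on N8 and O7 are gone. The one group that is changed sits on C3, an atom whose bonds change, on both sides of the arrow: the methyl member has two methyl groups there, and in the bromo member a bromine takes the place of one of them. On the right, C3 bears that group and the new O7-C3 bond.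

The structures of reactants and products were optimised once, at B3LYP-D3(BJ)/def2-SVP, and both levels use them; two reaction energies within 1.0 kcal/mol of each other are too close to call; otherwise the more negative one is named as the lower; what is compared throughout is the electronic reaction energy in the gas phase; for both members the reaction energy is taken between the separate, relaxed molecules of the two sides, right-hand side less left-hand side.

Taken at B3LYP-D3(BJ)/def2-SVP, the reaction energy is -46.2 kcal/mol in the methyl member's case and -47.6 kcal/mol in the bromo member's: the bromo member is lower in reaction energy by 1.4 kcal/mol.

For the reaction energy at ωB97M-V/def2-TZVP the calculation returns -52.7 kcal/mol for the methyl member and -53.9 kcal/mol for the bromo member: a difference of 1.2 kcal/mol, and the bromo member lies lower.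

On paper, the bromo member's reaction forwards and the methyl member's backwards add up to an exchange, whose energy is the bromo member's reaction energy less the methyl member's.

Between B3LYP-D3(BJ)/def2-SVP and ωB97M-V/def2-TZVP the shifts in reaction energy are -6.5 kcal/mol for the methyl member, -6.3 kcal/mol for the bromo member; with its sign, the difference is -1.4 kcal/mol before and -1.2 kcal/mol after the change, 0.2 kcal/mol apart.

For 865 pairs from 961 reactions of the class, this change of level shifts a reaction energy by 7.1 kcal/mol and the difference within a pair by 0.5 kcal/mol, median sizes; in eight pairs out of ten the difference changes by at most 1.1 kcal/mol; 624 pairs can be ranked at B3LYP-D3(BJ)/def2-SVP, and at ωB97M-V/def2-TZVP the ranking is unchanged in 542, reversed in none and lost, as too close, in 82; that count includes this pair.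

Given a further pair from this class, the difference at B3LYP-D3(BJ)/def2-SVP is kept as the estimate at ωB97M-V/def2-TZVP, with 1.1 kcal/mol either way covering eight cases out of ten; the lower member stays the lower in 542 of 624 pairs that can be ranked; for a single reaction energy the median shift is 7.1 kcal/mol, two times the difference's 0.5 kcal/mol or more; the 1.1 kcal/mol reflects how the differences scatter, not how accurate either level is.

In this pair the difference changes by 0.2 kcal/mol, within the rule's 1.1 kcal/mol; the ranking is the same both times: the bromo member lies lower at B3LYP-D3(BJ)/def2-SVP and at ωB97M-V/def2-TZVP.

How often such an estimate holds was counted on some computed cases of the class; for further cases it may hold less often.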